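In the reaction `C[C:9]([CH:4]=[CH2:7])=[CH2:3].C[C:5](C(=O)C(F)(F)F)=[CH2:6]>>C[C:9]1=[CH:4][CH2:7][C@:5](C)(C(=O)C(F)(F)F)[CH2:6][CH2:3]1`, C9 carries a methyl group and stands next to both C3 and C4, while C5 carries a methyl group and a trifluoroacetyl group beside the methylene end C6. C3 and C7, the two ends of the chain C3, C9, C4, C7, carry no substituent. As drawn, from left to right, this step is a Diels-Alder reaction. Two bonds form, C7-C5 and C3-C6. The product is a six-membered ring that keeps the methyl group and the trifluoroacetyl group on C5. In that ring, C4-C9 rises to a double bond, while C7-C4, C9-C3 and C5-C6 each drop to a single bond.

The forecaster reasoned that the trifluoromethyl ketone group would drain the C5-C6 bond of electron density. It reasoned that the methyl-bearing diene should pair well with a bond of that kind. The forecaster thought that the quaternary centre at C5 would carry a cost and raise the barrier. The forecaster expected a moderate barrier from the balance of strong activation against that cost. The forecaster reasoned that trading two double bonds for two new single bonds should release much energy. It expected a strongly exothermic reaction that substitution would trim somewhat.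

The barrier of one saddle point can be quoted as several numbers, and the first task is to fix one of them. Here the level is ωB97M-V/def2-TZVP//B3LYP-D3(BJ)/def2-SVP in the gas phase, energies are told in electronic energy and a barrier is measured from the separated molecules, save where something else is named. For the exo transition state, in which the carbonyl of the trifluoroacetyl group is s-cis to the C5-C6 double bond and the reacting atoms form a ring of six atoms, the calculation arrives at a 17.0 kcal/mol barrier in electronic energy above the separated molecules at ωB97M-V/def2-TZVP//B3LYP-D3(BJ)/def2-SVP in the gas phase. The blind forecast of 16.5 kcal/mol for the barrier in electronic energy above the separated molecules at ωB97M-V/def2-TZVP//B3LYP-D3(BJ)/def2-SVP in the gas phase proved 0.5 kcal/mol too low, which counts as a hit.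

The separated molecules are one starting point of the count, and the complex that the partners form is another. The other zero gives a 17.3 kcal/mol barrier in electronic energy above the complex of the two partners at ωB97M-V/def2-TZVP//B3LYP-D3(BJ)/def2-SVP in the gas phase. Counted from the complex of the two partners the barrier in electronic energy at B3LYP-D3(BJ)/def2-SVP in the gas phase is 2.4 kcal/mol higher than counted from the separated molecules. The depth of the complex is no sharp number here: in a double-zeta basis close partners borrow each other's basis functions, and that lowers both the complex and the transition state by a few kcal/mol against the separated molecules.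

The next thing to vary is the method applied to the same geometries. The barrier in electronic energy above the separated molecules in the gas phase, always with the saddle point and the minima on both sides as optimised at B3LYP-D3(BJ)/def2-SVP, comes to 8.8 kcal/mol at B3LYP-D3(BJ)/def2-SVP, 18.0 kcal/mol at B3LYP/6-31G(d), 8.1 kcal/mol at B3LYP-D3(BJ)/6-31G(d), 13.2 kcal/mol at B3LYP-D3(BJ)/def2-TZVP and 17.0 kcal/mol at ωB97M-V/def2-TZVP. Some of these values can also be read as shifts from one reference. To begin with, with B3LYP-D3(BJ)/def2-SVP as the reference, B3LYP/6-31G(d)//B3LYP-D3(BJ)/def2-SVP gives a barrier, counted from the separated molecules, that is 9.2 kcal/mol higher, in electronic energy in the gas phase. Then, with B3LYP-D3(BJ)/def2-SVP as the reference, B3LYP-D3(BJ)/6-31G(d)//B3LYP-D3(BJ)/def2-SVP moves the barrier, counted from the separated molecules, by no more than 0.7 kcal/mol, in electronic energy in the gas phase: the two values count as about the same. The third shift concerns the triple-zeta basis: with B3LYP-D3(BJ)/def2-SVP as the reference, B3LYP-D3(BJ)/def2-TZVP//B3LYP-D3(BJ)/def2-SVP gives a barrier, counted from the separated molecules, that is 4.4 kcal/mol higher, in electronic energy in the gas phase.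

What remains is where the step leads. A second level gives a -35.9 kcal/mol reaction energy in electronic energy between the minima at the two ends of the path at B3LYP-D3(BJ)/def2-SVP in the gas phase. The path closes on a -39.1 kcal/mol reaction energy in electronic energy between the minima at the two ends of the path at ωB97M-V/def2-TZVP//B3LYP-D3(BJ)/def2-SVP in the gas phase. The overall balance stands at a -43.8 kcal/mol reaction energy in electronic energy between the separate, relaxed molecules of the two sides at ωB97M-V/def2-TZVP//B3LYP-D3(BJ)/def2-SVP in the gas phase. The blind forecast of -36.0 kcal/mol for the reaction energy in electronic energy between the separate, relaxed molecules of the two sides at ωB97M-V/def2-TZVP//B3LYP-D3(BJ)/def2-SVP in the gas phase proved 7.8 kcal/mol too high.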